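`CC[C:3](C)=[N+:1]=[N-:7].C[C:6]#[CH:8]>>CC[C@@:3]1(C)[N:1]=[N:7][C:6](C)=[CH:8]1`

`CC[C:3](C)=[N+:1]=[N-:7].CO[C:6]#[CH:8]>>CC[C@:3]1(C)[N:1]=[N:7][C:6](OC)=[CH:8]1`

One class holds both reactions shown: taken from left to right as drawn, either one is a 1,3-dipolar cycloaddition of a diazo compound to an alkyne.

The single change between the two structures is the group on C6: the methyl member has a methyl group there, and the methoxy member has a methoxy group, joined through its oxygen. On the left-hand side of each reaction stand two molecules. One is the diazo compound, the same in both members: C3 carries an ethyl group and a methyl group and is double-bonded to N1, which is double-bonded to the end nitrogen N7. N1 bears a plus charge and N7 a minus charge. The other molecule is the alkyne, with C6 triple-bonded to the terminal carbon C8. On the right-hand side of each reaction stands one molecule, a five-membered ring of C3, N1, N7, C6 and C8. Two bonds are new there: C3-C8 and N7-C6. C3-N1 drops to a single bond, C8-C6 drops to a double bond, and the charges on N1 and N7 are gone. The changed group sits directly on C6 on both sides, on an atom whose bonds change: a carbon of the triple bond on the left-hand side, a ring carbon bonded to N7 on the right-hand side.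

A difference of 1.0 kcal/mol or less is too close to call; above that, the lower reaction energy is the more negative or less positive one; reactants and products keep the structures optimised at B3LYP-D3(BJ)/def2-SVP, at whichever level their energy is computed; gas phase and electronic energy are common to the four reaction energies; a reaction energy is, for both members, the difference between the separate, relaxed molecules of the two sides, left-hand side subtracted from right-hand side.

At M06-2X/def2-TZVP, -54.7 kcal/mol is computed as the reaction energy of the methyl member, -63.8 kcal/mol as that of the methoxy member; the two differ by 9.1 kcal/mol, with the methoxy member the lower.

Taken at ωB97M-V/def2-TZVP, the reaction energy is -60.0 kcal/mol in the methyl member's case and -69.5 kcal/mol in the methoxy member's; the methoxy member's reaction energy is the lower of the two, by 9.5 kcal/mol.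

Subtracting the methyl member's reaction energy from the methoxy member's gives the energy of a formal exchange: the methoxy member's reaction forwards, the methyl member's backwards.

The methyl member's reaction energy shifts by -5.3 kcal/mol between M06-2X/def2-TZVP and ωB97M-V/def2-TZVP; the methoxy member's shifts by -5.7 kcal/mol; that takes the difference from -9.1 kcal/mol to -9.5 kcal/mol: a change of 0.4 kcal/mol.

Within the class (566 counted pairs from 491 reactions), signs aside, the median is 5.2 kcal/mol for a reaction energy's shift and 0.4 kcal/mol for a difference's change, and 0.7 kcal/mol bounds the change in eight pairs out of ten; 446 pairs can be ranked at M06-2X/def2-TZVP, and at ωB97M-V/def2-TZVP the ranking is unchanged in 436, reversed in none and lost, as too close, in 10; the pairs counted for the class include this pair.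

If a pair is a new one of this class, the difference at M06-2X/def2-TZVP serves as the estimate at ωB97M-V/def2-TZVP, to within 0.7 kcal/mol eight times out of ten; the lower member stays the lower in 436 of 446 pairs that can be ranked; a difference changes by 0.4 kcal/mol in the median, a reaction energy on its own shifts by 5.2 kcal/mol: at least twice as much; the accuracy of either level is not what these counts test.

The rule, applied to this pair, misses by 0.4 kcal/mol, within the 0.7 kcal/mol allowed; at M06-2X/def2-TZVP as at ωB97M-V/def2-TZVP, the lower reaction energy belongs to the methoxy member.

How often such an estimate holds was counted on some computed cases of the class; for further cases it may hold less often.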